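A: Start with the drawing, `C([CH:9]=[O:3])[CH2:1][CH2:7][OH:8]`. It is a chain of four carbons with an aldehyde at one end and a hydroxyl group at the other. C9 is the aldehyde carbon and carries O3. One unlabelled methylene separates C9 from C1. C1 is bonded to C7, and C7 carries the hydroxyl oxygen O8 with its hydrogen H8.

B: And the products?

A: `[CH2:7]=[O:8]` and `[OH:3][CH:9]1C[CH2:1]1`. C7-C1 breaks and O8-H8 breaks. C1-C9 forms and O3-H8 forms. C7-O8 rises to a double bond, and C9-O3 drops to a single bond. C1, the unlabelled methylene and C9 become a ring of three carbons that bears the new hydroxyl group.

B: Count the reacting atoms for me.

A: H8, O8, C7, C1, C9 and O3, a ring of six atoms in the transition state.

B: What would one expect from the structures alone?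

A: A forecaster who saw only the structures reasoned in three strands. The forecaster judged the trade of the carbonyl double bond for a bond in a three-membered ring to be costly, and it reasoned that the transition state should therefore be late. The barrier was expected to be high, since the forecaster thought that an ordinary carbon-carbon bond has to be given up. The forecaster held that the hydrogen moving between two oxygens would be the softest motion, so O3-H8 should change before C1-C9.

B: And the ring closure?

A: The forecaster argued that C1 could accept its new bond only once C7 releases it. The path was therefore expected to run in two stages under one saddle point, hydrogen motion and then the carbon skeleton.

B: Then set the conventions and walk the path.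

A: For the energies, barriers are counted from the minimum at the reactant end of the path; unless something else is named they are given in electronic energy, in the gas phase, at B3LYP-D3(BJ)/def2-SVP. For the bonds, the bond orders are of Wiberg's kind, in the IAO basis.

B: Where do the hydrogen and the two carbon contacts stand in the middle of the stretch?

A: The calculation gives this much: at 50% of the stretch of the path in which the bonds change the electronic energy at B3LYP-D3(BJ)/def2-SVP in the gas phase is 62.6 kcal/mol above the minimum at the reactant end of the path, with C1-C9 at 1.88 Å (bond order 0.46), O3-H8 at 1.20 Å (0.42), C7-C1 at 2.11 Å (0.48), O8-H8 at 1.20 Å (0.44).

B: And where is the saddle point itself?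

A: According to the calculation, the transition state comes at 51% of the stretch of the path in which the bonds change. On its position: the blind forecast that the transition state would be late does not hold: judged by how far the bond changes have come, the transition state is central.

B: How high is it?

A: The calculation gives a barrier of 62.8 kcal/mol in electronic energy above the minimum at the reactant end of the path at B3LYP-D3(BJ)/def2-SVP in the gas phase. Beside it stands a barrier of 64.6 kcal/mol in electronic energy above the minimum at the reactant end of the path at ωB97M-V/def2-TZVP//B3LYP-D3(BJ)/def2-SVP in the gas phase.

B: Against the estimate?

A: On the height: the blind forecast of 60.0 kcal/mol for the barrier in electronic energy above the minimum at the reactant end of the path at B3LYP-D3(BJ)/def2-SVP in the gas phase came out 2.8 kcal/mol too low.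

B: Now the sequence. What of the hydroxyl bond and the ring closure?

A: The calculation finds that along the path O8-H8 and C1-C9 change together. On the sequence that was put forward: the blind forecast that O3-H8 would change before C1-C9 along the path stays open: the calculation does not settle it.

B: And the shape of the path?

A: On that point: the forecast that the path would run in two stages does not hold: the path has a single stage.

B: Finish at the product end. Look at the three-membered ring and at the departing fragment of C7 and O8.

A: There the calculation shows that at 97% of the stretch of the path in which the bonds change the electronic energy at B3LYP-D3(BJ)/def2-SVP in the gas phase is 44.2 kcal/mol above the minimum at the reactant end of the path, with C1-C9 at 1.56 Å (bond order 0.89), O3-H8 at 0.98 Å (0.77), C7-C1 at 2.46 Å (0.07), O8-H8 at 1.69 Å (0.10).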